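`[RhH2+:6]<-1<-2(<-[CH2:1]=[CH:8]1[C@@]1(CC[C@@H]([C@@H](CO)C(O)=O)[O:3]1)C)(<-[OH:2]C)<-[P:4](CCC[P:5]2(C)C)(C)C>>[RhH+:6]<-1(<-[P:4](C)(CCC[P:5]1(C)C)C)([C@@H:8]([CH3:1])[C@]1([O:3][C@H]([C@H](C(O)=O)CO)CC1)C)<-[OH:2]C`

The walk begins at the carboxylic acid and the hydroxymethyl group, which share one carbon of a side chain. That carbon hangs on a five-membered ring containing O3, and the other ring carbon beside O3 carries a methyl group and the vinyl group C8-C1. The vinyl group sits side-on on Rh6, which also holds two hydrides, one of them H6. At the start Rh6 bears bis(dimethylphosphino)propane and methanol. P4 and P5 are the phosphorus atoms of the chelate, and H2 is the hydroxyl hydrogen of the methanol. What happens here is a hydride shift from a cationic rhodium dihydride to the end carbon of a bound alkene. At the start the alkene is already lined up with the bond from Rh6 to H6. The neural network potential OrbMol v2 provided coordinates and energies.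

The forecaster, given the structures, the kind of step and a remark on the starting form but no number, read the centre as a cationic rhodium holding two hydrides. It reasoned that the high-valent cation activated the alkene and that H6 already lay lined up with C1, leaving only a short shift through a tight four-centre arrangement, and it judged the barrier small. It then weighed a penalty: hydrogen went to the end carbon and left the metal on the secondary C8, directly beside a quaternary ring carbon and near the methyl groups on phosphorus. The product also lost the alkene donor and became formally five-coordinate, with a new metal-carbon bond, an agostic contact or a weak touch from O3 as partial compensation, and it settled on a step only moderately downhill. At the transition state it pictured H6 still substantially bonded to Rh6, in an early step that stretched that bond only a little.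

OrbMol v2 imitates ωB97M-V/def2-TZVPD; a small network taught at that level on like steps corrected the electronic energies. The complex holds a single positive charge overall, with no counterion. Gas-phase electronic energy is meant, measured from the first minimum. The path passes through a saddle point 3.8 kcal/mol above the start. The path was followed from one starting conformer. The guess for the barrier, 7.0 kcal/mol, lay 3.2 kcal/mol too high. Counted from the start, the final form is 1.4 kcal/mol lower. The profile gives 5.2 kcal/mol for the reverse step. On end minus start the forecaster offered -5.0 kcal/mol, which is 3.6 kcal/mol too low.

C1-H6 forms, and Rh6-H6 and Rh6-C1 pass into an agostic contact. In the reactant form Rh6-H6 is 1.58 Å, at the saddle point 1.62 Å, in the product form 1.83 Å. The guess of 1.67 Å for Rh6-H6 in the transition structure proved 0.05 Å too long. Rh6-C1 comes to 2.24 Å at the saddle point, against 2.29 Å in the reactant form and 2.31 Å in the product form. Rh6-C8 is 2.18 Å at the transition state and 2.09 Å in the product form. C8-C1 stands at 1.42 Å at the saddle, against 1.37 Å in the reactant form and 1.50 Å in the product form. At the transition state Rh6-P5 stands at 2.32 Å; it is 2.37 Å in the reactant form and 2.23 Å in the product form. Rh6-P4 is 2.25 Å in the reactant form, 2.29 Å in the transition state and 2.35 Å in the product form. In the product form C1-H6 measures 1.19 Å. At the end H6 and C1 are held by Rh6 in an agostic contact that is not drawn. Away from the metal, the contact H2···O3 is 1.7 Å at all three points. The saddle-point length of C1-H6 is left out, as the method fixes it less well. Zero-point energy is missing from the electronic energies, and a hydrogen moves in this step. This is one step of the cycle, from a complex treated as already formed. Forms with the ligands rearranged were not computed.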